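`C[C:8]1=[C:1](c2ccc(C#N)cc2)[CH2:5][O:3][S@:6](=O)[CH2:2]1>>C[C:8]([C:1](c1ccc(C#N)cc1)=[CH2:5])=[CH2:2].O=[S:6]=[O:3]`

`COC(=O)[C:1]1=[C:8](C)[CH2:2][S@:6](=O)[O:3][CH2:5]1>>COC(=O)[C:1]([C:8](C)=[CH2:2])=[CH2:5].O=[S:6]=[O:3]`

The two reactions shown share their class: either one, taken from left to right as drawn, is a retro-hetero-Diels-Alder loss of sulfur dioxide from a sultine to a diene.

The two structures differ at one position: C1 bears a 4-cyanophenyl group in the 4-cyanophenyl member and a methoxycarbonyl group in the methoxycarbonyl member. On the left-hand side of each reaction stands one molecule, a six-membered ring of C1, C5, O3, S6, C2 and C8, with a double bond between C8 and C1 and a further oxygen on S6 outside the ring. On the right-hand side stand two molecules: an open-chain diene with the carbon chain C2, C8, C1, C5, and sulfur dioxide, built from S6, O3 and the oxygen outside the ring. The same bonds change in both members. C2-S6 breaks and C5-O3 breaks, which opens the ring and separates the sulfur fragment from the carbon chain. C2-C8 rises to a double bond, C1-C5 rises to a double bond, and O3-S6 rises to a double bond. C8-C1 drops to a single bond. The changed group stands on C1 on both sides of each reaction. C1 is an atom of C8-C1 and of C1-C5, and it is next to C5, the carbon that loses O3. In the methoxycarbonyl member the carbonyl carbon is bonded directly to C1. In the 4-cyanophenyl member a carbon of the benzene ring is bonded directly to C1, and the cyano group stands at the para position of that ring, further off from the atoms whose bonds change.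

Structures are not part of the comparison: reactants and products are those optimised at B3LYP-D3(BJ)/def2-SVP for both levels; right-hand side less left-hand side, taken between the separate, relaxed molecules of the two sides: that is either member's reaction energy; only the level changes; the reaction energies stay electronic and in the gas phase; a difference of 1.0 kcal/mol or less is too close to call; above that, the lower reaction energy is the more negative or less positive one.

At B3LYP-D3(BJ)/def2-SVP the 4-cyanophenyl member shows a reaction energy of 16.3 kcal/mol, the methoxycarbonyl member one of 16.9 kcal/mol: too close to call, the difference being 0.6 kcal/mol.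

At B3LYP-D3(BJ)/def2-TZVP, 5.7 kcal/mol is computed as the reaction energy of the 4-cyanophenyl member, 7.4 kcal/mol as that of the methoxycarbonyl member: a difference of 1.7 kcal/mol, and the 4-cyanophenyl member lies lower.

Subtracting the 4-cyanophenyl member's reaction energy from the methoxycarbonyl member's gives the energy of a formal exchange: the methoxycarbonyl member's reaction forwards, the 4-cyanophenyl member's backwards.

The shifts from B3LYP-D3(BJ)/def2-SVP to B3LYP-D3(BJ)/def2-TZVP are -10.6 kcal/mol (the 4-cyanophenyl member) and -9.5 kcal/mol (the methoxycarbonyl member); the difference reads +0.6 kcal/mol at B3LYP-D3(BJ)/def2-SVP and +1.7 kcal/mol at B3LYP-D3(BJ)/def2-TZVP and so changes by 1.1 kcal/mol.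

Within the class (306 counted pairs from 266 reactions), the median shift of a reaction energy is 10.7 kcal/mol in size, the median change of a difference 0.3 kcal/mol; eight in ten differences change by 0.9 kcal/mol or less; a lower member can be named at B3LYP-D3(BJ)/def2-SVP in 159 pairs: at B3LYP-D3(BJ)/def2-TZVP the same member is lower in 130, the other in none, and the call is too close in 29; the pairs counted for the class include this pair.

On a further pair from this class, take the difference as it stands at B3LYP-D3(BJ)/def2-SVP and use that value at B3LYP-D3(BJ)/def2-TZVP: eight pairs out of ten stay within 0.9 kcal/mol; the lower member stays the lower in 130 of 159 pairs that can be ranked; single reaction energies are shifted at least twice as much, 10.7 kcal/mol against 0.3 kcal/mol in the median; the counts compare one setting with the other and give no verdict on either level.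

Held against that rule, this pair's difference changes by 1.1 kcal/mol, outside the rule's 0.9 kcal/mol; no ranking can be given at B3LYP-D3(BJ)/def2-SVP; at B3LYP-D3(BJ)/def2-TZVP the 4-cyanophenyl member is the lower.

How often such an estimate holds was counted on some computed cases of the class; for further cases it may hold less often.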